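`C[N+:1](=[CH2:4])[B-:5](F)(F)[CH2:6]/[CH:7]=[CH:9]/C`

Look at what is drawn before you think about any energy. N1 carries a methyl group, a double bond to the methylene end C4, and a bond to B5. B5 carries two fluorines and the allyl chain, attached through C6. Along that chain, C6 is joined to C7, C7 is double-bonded to C9, and C9 bears a methyl group. N1 has the formal plus charge and B5 the formal minus. Here is the step: `C[N+:1](=[CH2:4])[B-:5](F)(F)[CH2:6]/[CH:7]=[CH:9]/C>>C[N:1]([CH2:4][C@@H:9](C)[CH:7]=[CH2:6])[B:5](F)F`. The step drawn here, read from left to right, is a transfer of the allyl group from boron to the imine carbon within the adduct of an allylborane with an imine, over a ring of six, giving an aminoborane.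

What has to change? C9-C4 forms and C6-B5 breaks. C7-C6 rises to a double bond, C9-C7 drops to a single bond, and N1-C4 drops to a single bond. At the saddle point the reacting atoms form a ring of six, in a chair. That saddle point and the minima on both sides were optimised at B3LYP-D3(BJ)/def2-SVP in the gas phase, and each other level you will meet is a single point on those geometries. Two questions are open for you. How high is the barrier at each level? And how far does each level's number differ from the one at the geometry's own level?

Start with the height. Unless something else is named, barriers are counted from the reactant at its lowest located minimum and given in electronic energy, in the gas phase, at B3LYP-D3(BJ)/def2-SVP. The level that found the geometries gives a 5.6 kcal/mol barrier at B3LYP-D3(BJ)/def2-SVP in the gas phase, in electronic energy, above the reactant at its lowest located minimum. Now take the other levels, one functional after another. Here you meet a 7.8 kcal/mol barrier at M06-2X/def2-TZVP//B3LYP-D3(BJ)/def2-SVP in the gas phase, in electronic energy, above the reactant at its lowest located minimum. Then comes a 4.5 kcal/mol barrier at PBE0-D3(BJ)/def2-TZVP//B3LYP-D3(BJ)/def2-SVP in the gas phase, in electronic energy, above the reactant at its lowest located minimum. The next name on your list brings an 8.5 kcal/mol barrier at ωB97M-V/def2-TZVP//B3LYP-D3(BJ)/def2-SVP in the gas phase, in electronic energy, above the reactant at its lowest located minimum. Two levels remain, with one functional and two basis sets. One of them gives a 7.0 kcal/mol barrier at ωB97X-D/def2-SVP//B3LYP-D3(BJ)/def2-SVP in the gas phase, in electronic energy, above the reactant at its lowest located minimum. The other gives an 8.3 kcal/mol barrier at ωB97X-D/6-311+G(d,p)//B3LYP-D3(BJ)/def2-SVP in the gas phase, in electronic energy, above the reactant at its lowest located minimum.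

What about the far end of the path, the aminoborane? The geometry's own level assigns the step a -22.2 kcal/mol reaction energy at B3LYP-D3(BJ)/def2-SVP in the gas phase, in electronic energy, between the reactant and the product, each at its lowest located minimum. Taking the levels in the same order, you find a -24.2 kcal/mol reaction energy at M06-2X/def2-TZVP//B3LYP-D3(BJ)/def2-SVP in the gas phase, in electronic energy, between the reactant and the product, each at its lowest located minimum. Then comes a -23.8 kcal/mol reaction energy at PBE0-D3(BJ)/def2-TZVP//B3LYP-D3(BJ)/def2-SVP in the gas phase, in electronic energy, between the reactant and the product, each at its lowest located minimum. After that you read a -24.2 kcal/mol reaction energy at ωB97M-V/def2-TZVP//B3LYP-D3(BJ)/def2-SVP in the gas phase, in electronic energy, between the reactant and the product, each at its lowest located minimum. The last two levels give a -25.0 kcal/mol reaction energy at ωB97X-D/def2-SVP//B3LYP-D3(BJ)/def2-SVP in the gas phase, in electronic energy, between the reactant and the product, each at its lowest located minimum and a -23.9 kcal/mol reaction energy at ωB97X-D/6-311+G(d,p)//B3LYP-D3(BJ)/def2-SVP in the gas phase, in electronic energy, between the reactant and the product, each at its lowest located minimum.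

Now return to the barrier and answer the second question, level by level. With B3LYP-D3(BJ)/def2-SVP as the reference, M06-2X/def2-TZVP//B3LYP-D3(BJ)/def2-SVP gives a barrier, counted from the reactant at its lowest located minimum, that is 2.2 kcal/mol higher, in electronic energy in the gas phase. Go on to the next name on your list. With B3LYP-D3(BJ)/def2-SVP as the reference, PBE0-D3(BJ)/def2-TZVP//B3LYP-D3(BJ)/def2-SVP gives a barrier, counted from the reactant at its lowest located minimum, that is 1.1 kcal/mol lower, in electronic energy in the gas phase. And the one after it? With B3LYP-D3(BJ)/def2-SVP as the reference, ωB97M-V/def2-TZVP//B3LYP-D3(BJ)/def2-SVP gives a barrier, counted from the reactant at its lowest located minimum, that is 2.9 kcal/mol higher, in electronic energy in the gas phase. That leaves the pair with two basis sets. With B3LYP-D3(BJ)/def2-SVP as the reference, ωB97X-D/def2-SVP//B3LYP-D3(BJ)/def2-SVP gives a barrier, counted from the reactant at its lowest located minimum, that is 1.4 kcal/mol higher, in electronic energy in the gas phase. Its partner closes the list. With B3LYP-D3(BJ)/def2-SVP as the reference, ωB97X-D/6-311+G(d,p)//B3LYP-D3(BJ)/def2-SVP gives a barrier, counted from the reactant at its lowest located minimum, that is 2.7 kcal/mol higher, in electronic energy in the gas phase.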